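The forecaster had the structures of the two molecules and the list of bonds that change. It also knew the level of theory, the medium and what was being asked. No number of the calculation was in view, whether an energy, a length or a bond order. The structures alone fix the connections.

As drawn, from left to right, this step is a [2+2] cycloaddition of two ketenes to a 4-alkylidene beta-lactone (the diketene type).

Partner A is `O=[C:7]=[CH:2]Cl`, which bears C2 and C7, and partner B is `CCC(C)=[C:6]=[O:8]`, which bears C6 and O8.

Partner A carries chlorine on C2, and partner B carries a methyl and an ethyl group on the carbon doubly bonded to C6. Two new bonds form, C2-C6 and C7-O8. C2-C7 drops to a single bond, and C6-O8 drops to a single bond as well. The drawn product has a four-membered ring, with an alkylidene group on one ring carbon and chlorine on another.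

From these structures the forecaster reasoned that C2 would attack as the nucleophilic terminus of partner A. It reasoned that C6 would serve as the electrophilic site of partner B. The forecaster pictured O8 swinging toward C7 only once the carbon-carbon bond was substantially built. It expected a strongly unequal transition state, with C2-C6 close to a bond and C7-O8 still long. The ring would be hardly closed at that point.

The forecaster then turned to the height of the barrier. It thought that the chlorine on C2 would dull the attack of that terminus. It also thought that the ethyl and methyl groups would make C6 a poorer electrophile. Both effects should push the barrier above that of two unsubstituted ketenes. The climb from the prereaction complex should also include the energy of complexation. The forecaster concluded that the transition state should lie centrally on the path because one bond would be largely made while the other would be only beginning.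

The calculation can now speak to each of these points, beginning with the shape of the path. The path has a single stage, and its saddle point has a single imaginary frequency of 459i cm-1.

For the carbon-carbon bond, the reference is C2-C6 measuring 1.51 Å at the product end of the path. The optimised saddle point has C2-C6 measuring 2.02 Å at the transition state. The forecast of 2.05 Å for C2-C6 is 0.03 Å longer than the calculated value and counts as a hit.

Turning to the ring oxygen, the calculation has C7-O8 measuring 1.38 Å at the product end of the path and C7-O8 measuring 2.10 Å at the transition state. The forecast of 2.40 Å for C7-O8 is 0.30 Å longer than the calculated value.

Lengths give one view of the saddle point, and bond orders give another. In what follows, the bond orders are of Wiberg's kind, in the IAO basis and the charges are IAO charges, at B3LYP-D3(BJ)/def2-SVP. The two new bonds show a C2-C6 bond order of 0.39 at the transition state and a C7-O8 bond order of 0.22. Beside them stand a C2-C7 bond order of 1.33 and a C6-O8 bond order of 1.52. C2-C6 has covered 39% of the way to its product bond order, and C7-O8 has covered 22% of the way to its product bond order. C2-C6 is further along than C7-O8 at the transition state. C2-C6 makes up 61% of the stretching of the two forming bonds in the imaginary mode. On average the two forming bonds stand at 30% of their change in bond order at the transition state. The blind forecast that the transition state would be central does not hold: the transition state is early.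

The electron count between the molecules can be read at the same point. Partner A has given up 0.18 e of charge at the transition state, and partner B has taken up 0.18 e of charge at the transition state. On the oxygen of partner B, the path runs from O8 with a charge of -0.30 e at the reactant end of the path to O8 with a charge of -0.42 e at the transition state. On the central carbon of the same partner, it runs from C6 with a charge of 0.40 e at the reactant end of the path to C6 with a charge of 0.31 e at the transition state.

That leaves the energies. For these, energies are given in electronic energy at ωB97M-V/def2-TZVP//B3LYP-D3(BJ)/def2-SVP in the gas phase, unless something else is named, and a barrier is counted from the complex of the two partners. The account of the saddle point opens with the shapes of the partners. Partner A requires 12.0 kcal/mol of electronic energy to distort partner A into its transition-state shape at B3LYP-D3(BJ)/def2-SVP in the gas phase. Partner B requires 14.8 kcal/mol of electronic energy to distort partner B into its transition-state shape at B3LYP-D3(BJ)/def2-SVP in the gas phase. Against these stands an electronic interaction energy of -10.2 kcal/mol between the two distorted partners at the transition state at B3LYP-D3(BJ)/def2-SVP in the gas phase. The 12.0 kcal/mol of electronic energy to distort partner A, the 14.8 kcal/mol of electronic energy to distort partner B and the electronic interaction energy of -10.2 kcal/mol between them add up to the barrier of 16.6 kcal/mol in electronic energy above the separated molecules at B3LYP-D3(BJ)/def2-SVP in the gas phase. Across the whole step the calculation has a -33.3 kcal/mol reaction energy in electronic energy between the minima at the two ends of the path at ωB97M-V/def2-TZVP//B3LYP-D3(BJ)/def2-SVP in the gas phase. The height of the step comes out as a barrier of 23.3 kcal/mol in electronic energy above the complex of the two partners at ωB97M-V/def2-TZVP//B3LYP-D3(BJ)/def2-SVP in the gas phase. The blind forecast of 27.0 kcal/mol for the barrier in electronic energy above the complex of the two partners at ωB97M-V/def2-TZVP//B3LYP-D3(BJ)/def2-SVP in the gas phase lies 3.7 kcal/mol over the calculated value.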